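Note to self, starting from the groups on the reacting atoms in `CN(C)C(=O)[C@@:7](C)([CH3:1])[O:8][CH:3]=[O:5]>>CN(C)C(=O)[C:7](C)=[CH2:1].[O:8]=[CH:3][OH:5]`: C7 is a quaternary carbon carrying a dimethylamide carbonyl, two methyl groups and the ester oxygen O8.

As drawn, from left to right, this step is an ester pyrolysis (syn elimination of an acid from a carboxylic or carbonic ester).

The reactant `CN(C)C(=O)[C:7](C)([CH3:1])[O:8][CH:3]=[O:5]` is a formate ester whose alcohol part is a tertiary carbon right next to the amide carbonyl. C7 bears no hydrogen of its own. The labels pick out one of its two methyl groups as C1, and one hydrogen on that methyl is called H1 here. No bond of the other methyl or of the dimethylamide group changes. The formyl end holds C3, which bears one hydrogen, a single bond to O8 and a double bond to O5. O8 links C3 to C7, and O5 is the carbonyl oxygen, with no other partner as drawn.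

Six atoms take part: H1, C1, C7, O8, C3 and O5. Two bonds break, H1-C1 and C7-O8, and one forms, the new bond H1-O5. C1-C7 rises to a double bond, O8-C3 rises to a double bond, and C3-O5 drops to a single bond. At the saddle point these reacting atoms form a ring of six atoms. Two separate molecules leave the step: `[CH2:1]=[C:7](C)C(=O)N(C)C`, where C1 is now a methylene end double-bonded to C7, which keeps its methyl and the amide carbonyl, and formic acid `[O:8]=[CH:3][OH:5]`, where O5 bears the former H1 and O8 is the carbonyl oxygen.

Gas phase, electronic energies, barriers from the reactant at its lowest located minimum; the geometries come from B3LYP-D3(BJ)/def2-SVP.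

This step's barrier is 48.8 kcal/mol at M06-2X/def2-TZVP and 46.3 kcal/mol at ωB97M-V/def2-TZVP: it moves by -2.5 kcal/mol.

Among the 95 steps of its class computed alike the median move is -2.4 kcal/mol; between -2.8 kcal/mol and -1.7 kcal/mol lie eight of ten: this step lies inside that span.

For a next step of this class computed alike: add the class's median to the barrier at M06-2X/def2-TZVP and allow for 0.7 kcal/mol: in eight of ten or more of these steps the sum lay that near the barrier at ωB97M-V/def2-TZVP.

On this step itself 48.8 kcal/mol with the median added gives 46.4 kcal/mol, 0.1 kcal/mol from the 46.3 kcal/mol at ωB97M-V/def2-TZVP: within that allowance; without the median added the miss is 2.5 kcal/mol; this step is itself among the 95 steps counted.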